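A: How high is the barrier of this rearrangement, and how far does that figure differ from one setting to another?

B: Start with the ring of six reacting atoms at the transition state, a chair, in the reaction `FC(F)(F)[C:2]([O:9][CH2:4][C:8](Cl)=[CH2:6])=[NH:7]>>FC(F)(F)[C:2](=[O:9])[NH:7][CH2:6][C:8](Cl)=[CH2:4]`. Going round that ring, the atoms are N7, C2, O9, C4, C8 and C6, and the link that closes it runs between C6 and N7. Now read the reactant `[CH2:6]=[C:8](Cl)[CH2:4][O:9][C:2](=[NH:7])C(F)(F)F` along the same atoms. C2 carries the trifluoromethyl group, a double bond to N7, which bears one hydrogen, and a single bond to O9. O9 is joined to the methylene carbon C4. C4 is joined to C8, the carbon that bears the chlorine, and C8 has a double bond to the terminal methylene carbon C6. So the chain runs from N7 through C2, O9, C4 and C8 to C6, and its two ends, N7 and C6, share no bond in the reactant. Next read the product `[CH2:4]=[C:8](Cl)[CH2:6][NH:7][C:2](=[O:9])C(F)(F)F`. The nitrogen now sits on C6, and the oxygen is attached to C2 alone, as the oxygen of an amide. C4 has become the terminal methylene carbon. One bond forms, one breaks, and four change their order. The new bond is N7-C6, and O9-C4 breaks. C2-O9 rises to a double bond, and N7-C2 drops to a single bond. In the carbon chain, C4-C8 rises to a double bond, and C8-C6 drops to a single bond. The chlorine stays on C8 and the trifluoromethyl group stays on C2. Neither drawn molecule has a ring; the ring of reacting atoms belongs to the saddle point.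

Energies are electronic, at B3LYP-D3(BJ)/def2-SVP; the barrier is counted from the minimum at the reactant end of the path; each number in a solvent rests on single points at the gas-phase geometries and is set against the gas phase; 0.5 kcal/mol or less counts as about the same. For this step the calculation gives a barrier of 34.5 kcal/mol in the gas phase. Acetonitrile lowers the barrier by 3.0 kcal/mol in the conductor-like model and lowers it by 3.5 kcal/mol in SMD. Toluene lowers the barrier by 1.6 kcal/mol in the conductor-like model and lowers it by 1.7 kcal/mol in SMD. Of the two solvents in the conductor-like model, acetonitrile gives the lower barrier, by 1.4 kcal/mol. By charge is meant the IAO charge. The labelled atoms are N7 and O9 on C2, with C4, C8 and C6 of the three-carbon chain, and at them N7-C6 forms, O9-C4 breaks, C2-O9 and C4-C8 rise to double bonds, and N7-C2 and C8-C6 drop to single bonds. Signs aside, the labelled atoms bear about as much charge at the transition state as at the reactant end of the path. In every 100 steps computed alike whose labelled atoms bear about as much charge, signs aside, at the transition state, acetonitrile in the conductor-like model lowers the barrier in 54, raises it in 13 and leaves it about the same in 33: this step belongs to the 54 with the lower barrier; in SMD acetonitrile lowers this step's barrier.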